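A methyl group on the sulfur and a para-nitrophenyl ring on the alkene carbon at the end of the allyl chain are the groups that sit at the reacting atoms in `C[S@@:4](=[O:1])[CH2:5]/[CH:2]=[CH:6]/c1ccc([N+](=O)[O-])cc1>>C[S:4][O:1][C@H:6](c1ccc([N+](=O)[O-])cc1)[CH:2]=[CH2:5]`. The step drawn here, read from left to right, is a [2,3]-sigmatropic rearrangement of an allylic sulfoxide or selenoxide (the Mislow-Evans type).

The reactant is an allylic sulfoxide. S4 bears the methyl group, O1 through a double bond, and the methylene carbon C5. C5 is joined to C2, and C2 carries a double bond to C6, drawn trans, with the aryl ring on C6 and the nitro group para on that ring. S4 is the stereocentre of this molecule. The product is an allylic sulfenate ester, in which O1 links S4 to C6. On the left O1 is bonded to S4 alone; on the right it has two neighbours, S4 and C6. C6 in the product carries a hydrogen, the aryl ring, O1 and C2, and it is the stereocentre of this molecule. C2 and C5 form a terminal vinyl group, and on the right C5 has C2 as its one neighbour other than hydrogen. Between the two structures C6-O1 forms and C5-S4 breaks. Alongside these, C6-C2 drops to a single bond, C2-C5 rises to a double bond, and S4-O1 drops to a single bond. At the saddle point the reacting atoms form a ring of five atoms.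

Barriers are told in electronic energy, at B3LYP-D3(BJ)/def2-SVP; barriers are heights above the reactant at its lowest located minimum; nothing was optimised in a solvent model: the gas-phase geometries are kept, and the energy in such a model is computed on them as they are. For this step a barrier of 13.4 kcal/mol in the gas phase stands beside one of 14.8 kcal/mol in a conductor-like polarizable continuum model of toluene: the change of medium shifts the barrier by +1.4 kcal/mol. Looking at all 157 counted steps of this class, the median of the shifts is +1.5 kcal/mol, and +1.0 kcal/mol to +1.8 kcal/mol is the span of eight in ten; this step belongs to those counted and lies within that span. Should a further step of the class come up, add 1.5 kcal/mol to the value in the gas phase, and the result estimates that step's barrier in the conductor-like model of toluene, the margin being 0.5 kcal/mol, the span's greatest distance from the median; no error of a continuum model is in that margin, only the spread of the shift. Taking this step as the case, 13.4 kcal/mol plus 1.5 kcal/mol is 14.9 kcal/mol, and the calculation in the conductor-like model of toluene has 14.8 kcal/mol, a distance of 0.1 kcal/mol, inside the margin; without the 1.5 kcal/mol of the rule the gap is 1.4 kcal/mol. This step's gas-phase barrier is better taken from ωB97M-V/def2-TZVP, which on the same geometries gives 26.5 kcal/mol.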